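`C[CH:1](C)[S:6][S@:8](c1cccc(C(F)(F)F)c1)=[O:9]>>C[C:1](C)=[S:6].FC(F)(F)c1cccc([S:8][OH:9])c1`

`C[CH:1](C)[S:6][S@@:8](c1ccccc1Cl)=[O:9]>>C[C:1](C)=[S:6].Clc1ccccc1[S:8][OH:9]`

Each of the two reactions drawn here, read from left to right, is a syn elimination of a thiosulfinate over five centres, giving a thiocarbonyl compound and a sulfenic acid.

What stays the same in both reactions is the whole reacting end of the molecule. C1 is a secondary carbon that carries two methyl groups, the hydrogen H1 and the sulfur S6. S6 is joined to a second sulfur, S8, and S8 carries the oxygen O9, drawn with a double bond, and an aromatic ring. The changes in the bonds are also shared: H1-O9 forms, H1-C1 breaks and S6-S8 breaks, while C1-S6 rises to a double bond and S8-O9 drops to a single bond.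

The one thing changed is the aryl group on S8, an atom that loses its bond to S6. In the 3-(trifluoromethyl)phenyl member, the benzene ring bears a trifluoromethyl group meta to the ring carbon bound to S8. In the 2-chlorophenyl member, the benzene ring bears a chlorine atom ortho to that carbon, on the neighbouring ring position. Each of these two substituents stands on the ring, off the reacting atoms, while the ring itself is bonded directly to S8.

The thiocarbonyl compound, made up of C1 and S6 with the two methyl groups, is the same product in both reactions. Each sulfenic acid keeps its member's aryl group on S8, with S8 bound to O9 and O9 bound to the former H1.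

The zero of both barriers is the reactant at its lowest located minimum; electronic energy and the gas phase apply to every barrier here; no structure is optimised anew for either level: the geometries are those of B3LYP-D3(BJ)/def2-SVP; which barrier is the lower is said only for gaps over 1.0 kcal/mol.

The 3-(trifluoromethyl)phenyl member comes to a barrier of 16.7 kcal/mol at B3LYP-D3(BJ)/def2-SVP, the 2-chlorophenyl member to one of 16.4 kcal/mol; at 0.3 kcal/mol apart the two are too close to call.

At ωB97M-V/def2-TZVP, the 3-(trifluoromethyl)phenyl member has a barrier of 29.8 kcal/mol and the 2-chlorophenyl member one of 28.3 kcal/mol: the 2-chlorophenyl member has the lower barrier, by 1.5 kcal/mol.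

Set against B3LYP-D3(BJ)/def2-SVP, ωB97M-V/def2-TZVP moves the 3-(trifluoromethyl)phenyl member's barrier by +13.1 kcal/mol and the 2-chlorophenyl member's by +11.9 kcal/mol; the 2-chlorophenyl member's barrier less the 3-(trifluoromethyl)phenyl member's makes a gap of -0.3 kcal/mol before the change and of -1.5 kcal/mol after, a move of 1.2 kcal/mol.

Among 87 counted pairs that 71 reactions of the class form, a single barrier moves by a median of 11.2 kcal/mol, the gap of a pair by a median of 0.7 kcal/mol, signs left aside; eight of ten gaps stay within 1.3 kcal/mol; taken over the 39 pairs whose gap is called at B3LYP-D3(BJ)/def2-SVP: the same order at ωB97M-V/def2-TZVP in 30, the other order in 1, too close to call in 8; this pair is among those counted.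

Should a further pair of this class come up, the gap at ωB97M-V/def2-TZVP is usually found within 1.3 kcal/mol of the gap at B3LYP-D3(BJ)/def2-SVP; a barrier by itself moves by 11.2 kcal/mol in the median, at least twice as far as a gap (0.7 kcal/mol); these numbers leave aside how near either level comes to the truth.

The gap of this pair moves by 1.2 kcal/mol, which lies within the 1.3 kcal/mol that covers eight cases of ten; at B3LYP-D3(BJ)/def2-SVP the two are too close to call; at ωB97M-V/def2-TZVP the 2-chlorophenyl member has the lower barrier.

How often such an estimate holds was counted on some computed cases of the class; for further cases it may hold less often.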